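In `C=CC[N+:2](=[CH2:3])[O-:8].C1[CH:6]=[CH:4]1>>C=CC[N:2]1[CH2:3][C@@H:6]2C[C@@H:4]2[O:8]1`, two bonds form, C3-C6 and O8-C4. C3-N2 drops to a single bond, and C6-C4 drops to a single bond. N2-O8 is drawn single on both sides of the arrow. The left partner is a nitrone: N2 carries a formal positive charge, a double bond to the methylene carbon C3 and a single bond to O8, which carries a formal negative charge. C3, N2 and O8 make a chain of three atoms, and its two ends, C3 and O8, are the atoms that take on new partners. N2 also bears an allyl group, whose own double bond carries no labels and stands unchanged in the product. The right partner is cyclopropene, a ring of three carbons. C6 and C4 share its double bond and bear one hydrogen each, and the third ring carbon, a methylene group, is unlabelled and stays joined to both. The partners therefore meet end to end: C3 bonds to C6, and O8 bonds to C4. Both new bonds belong to the same step, and the transition state holds N2, C3, C6, C4 and O8 in a ring of five atoms, with exo shape. In the product, N2, C3, C6, C4 and O8 stand in an isoxazolidine ring, which shares C6-C4 with the ring of three carbons. N2 and O8 carry no formal charge there, and the allyl group remains on N2. C6 and C4 are stereocentres in the product. How high is the saddle point of this step? No structure was relaxed in a solvent: each number there rests on single points at the gas-phase geometries and is set against the gas phase; energies are electronic, at B3LYP-D3(BJ)/def2-SVP, the barrier counted from the complex of the two partners; 0.5 kcal/mol or less counts as about the same. The calculation gives this cycloaddition a barrier of 5.0 kcal/mol in the gas phase. In acetonitrile the conductor-like model raises the barrier by 1.4 kcal/mol and SMD raises it by 1.1 kcal/mol. In toluene the conductor-like model raises the barrier by 0.8 kcal/mol and SMD raises it by 0.7 kcal/mol. Of the two solvents in the conductor-like model, acetonitrile gives the higher barrier, by 0.6 kcal/mol. The charges are IAO charges. The labelled atoms are N2, C3 and O8 of the nitrone and C6 and C4 of the cyclopropene; at them C3-C6 and O8-C4 form, C3-N2 and C6-C4 each drop to a single bond, and N2-O8 is drawn single on both sides. The labelled atoms bear 0.18 e less charge, whatever its sign, at the transition state than at the reactant end of the path. Of every 100 steps computed alike whose labelled atoms bear over 0.10 e less charge, signs aside, at the transition state, acetonitrile in the conductor-like model lowers the barrier in 31, leaves it about the same in 36 and raises it in 33: this step is one of the 33 with the higher barrier; in SMD acetonitrile raises this step's barrier.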